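Look at the drawing with me: `C1c2c(CC[N:6]1Cc1cc(C#N)ccc1)nc(o2)-c1ccccn1.[CH3:4][Br:8]>>N#Cc1cccc(C[N@+:6]2([CH3:4])CCc3nc(-c4ccccn4)oc3C2)c1.[Br-:8]`. What sits on the reacting atoms? N6 is a ring nitrogen carrying three methylene groups: one links it to the benzene ring with the cyano group, and two belong to the ring that holds N6. One of those two ring methylenes is bonded to the five-membered ring with oxygen and nitrogen, which in turn carries the pyridine ring. N6 bears no hydrogen. C4 carries three hydrogens and Br8, and nothing else. On the right, N6 bears four carbons and a formal positive charge, and Br8 stands alone as bromide.

Which bonds change, then? N6-C4 forms and C4-Br8 breaks. What happens here is a displacement of halide from an alkyl halide by a tertiary amine. That leaves you with two questions. What do the two bonds look like at the saddle point? And which partner gives up charge there?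

Take the bonds. For scale, the calculation shows C4-Br8 measuring 1.94 Å at the path's start and an N6-C4 distance of 1.53 Å in the path's last minimum. Now the saddle point itself: the optimised structure has 1.92 Å for N6-C4 and 2.47 Å for C4-Br8 at the saddle point. What does that mean as bonding? One word on the terms: GFN2-xTB provided charges and Wiberg bond orders. The calculation assigns N6-C4 with a bond order of 0.38 in the transition structure, beside C4-Br8 with a bond order of 0.56.

And the charge? The substrate has given up charge at the saddle point, and the bromomethane has taken up charge at the transition state.

Finally, how high is this step? The energies and structures were computed with a neural network potential named OrbMol v2. One convention for the energy: barriers start from the isolated molecules, as gas-phase electronic energy, except where stated. The step comes with a 25.8 kcal/mol barrier. One initial conformer stands behind the barrier. The potential was built to copy ωB97M-V with def2-TZVPD.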